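How does this silyl-substituted ring turn into its isomer, and how high is the barrier?

The bonds to make and break come straight from the reaction as drawn, `C[Si:9](C)(C)[C@H:6]1[CH:5]=[CH:4][CH:7]=[C:2]1C(=O)C(F)(F)F>>C[Si:9](C)(C)[C@@H:5]1[CH:6]=[C:2](C(=O)C(F)(F)F)[CH:7]=[CH:4]1`: Si9-C5 forms and Si9-C6 breaks. Everything else that changes lies inside the ring, so let us read the reactant with care, `C[Si:9](C)(C)[C@H:6]1[CH:5]=[CH:4][CH:7]=[C:2]1C(=O)C(F)(F)F`. The ring has five carbons. Read it round from C6: C6, C5, C4, C7, C2, and back to C6. C6 is the saturated carbon, and it carries the trimethylsilyl group and a hydrogen. The two double bonds of the ring join C5 to C4 and C7 to C2, and a single bond joins C4 to C7. C2 bears the trifluoroacetyl group, which has a trifluoromethyl group on its carbonyl carbon.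

Now take the silicon off C6 and put it on C5, its ring neighbour. C5 takes on silicon and becomes the saturated carbon, and C5-C4 drops to a single bond. C6 gives up silicon, and C6-C2 rises to a double bond. C2 cannot carry two double bonds in this ring, and C7-C2 drops to a single bond. That leaves C4 and C7 each short of one bond, and C4-C7 rises to a double bond. Each ring carbon keeps what it had besides, so no hydrogen changes place and the trifluoroacetyl group stays on C2.

The count balances: two ring double bonds and one silicon-carbon bond on the left, and the same on the right. The product is `C[Si:9](C)(C)[C@@H:5]1[CH:6]=[C:2](C(=O)C(F)(F)F)[CH:7]=[CH:4]1`. Read round from C5, its ring runs C5, C4, C7, C2, C6. What the structures cannot give us is the height of the barrier for this one step.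

No structure was relaxed in a solvent: each number there rests on single points at the gas-phase geometries and is set against the gas phase; energies are electronic, at B3LYP-D3(BJ)/def2-SVP, the barrier counted from the minimum at the reactant end of the path; 0.5 kcal/mol or less counts as about the same. The calculation gives the passage of silicon from C6 to C5 a barrier of 9.7 kcal/mol in the gas phase. With the conductor-like model, acetonitrile lowers the barrier by 1.3 kcal/mol; toluene lowers it by 0.6 kcal/mol. The trimethylsilyl group stays whole in this step, with its three methyl groups on Si9. With SMD, acetonitrile lowers the barrier by 1.2 kcal/mol; toluene lowers it by 0.4 kcal/mol: the second counts as about the same as in the gas phase. Which of the two continuum models is used, the conductor-like one or SMD, moves the barrier by no more than 0.5 kcal/mol for either solvent. The charges are IAO charges. The labelled atoms as drawn are the silicon Si9 and the ring carbons C2, C4, C5, C6 and C7: at them Si9-C5 forms, Si9-C6 breaks, C6-C2 and C4-C7 each rise to a double bond, and C5-C4 and C7-C2 each drop to a single bond. At the transition state the labelled atoms bear about as much charge, signs aside, as at the reactant end of the path. Of every 100 steps computed alike whose labelled atoms bear about as much charge, signs aside, at the transition state, acetonitrile in the conductor-like model lowers the barrier in 46, leaves it about the same in 36 and raises it in 18: this step is one of the 46 with the lower barrier; in SMD acetonitrile lowers this step's barrier.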